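I start with what the forecaster could see. It had the drawn structures and the list of bonds that change. It had no computed number, neither an energy nor a length. So I begin with the same drawing.

The step as drawn: `c1(ccccc1)-c1c(nn2c1nc[c:4]([O-:8])c2)-c1ccccc1.c1(ccc(F)cc1)[CH2:1][Br:5]>>c1cc(F)ccc1[CH2:1][O:8][c:4]1cnc2n(c1)nc(c2-c1ccccc1)-c1ccccc1.[Br-:5]`.

As drawn, the step is an SN2 attack on an alkyl halide by an aryloxide.

I read the left side first. The substrate is an anion, and its formal charge sits on O8. O8 hangs on C4 of a fused ring system with three nitrogen atoms and two phenyl groups. The fluorobenzyl bromide has C1 as its methylene carbon, bonded to Br5 and to a ring with fluorine in the para position. On the right, O8 is bonded to C1, and bromide stands alone as an anion. So O8-C1 forms and C1-Br5 breaks.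

Now the forecaster's reasoning. The forecaster pictured O8 attacking C1 from the side opposite Br5. The forecaster judged the aryloxide to be a weak nucleophile. It reasoned that the charge on O8 would spread into the fused rings. The forecaster argued that this spreading should raise the barrier. It reasoned that the transition state should lean slightly toward the product. That would mean a stretched C1-Br5 before O8 commits. The forecaster thought the benzylic ring should help at C1. Bromide should be a good leaving group. It weighed these pulls and guessed a single free energy barrier. It also guessed a length for O8-C1 and a length for C1-Br5 in the transition state.

Then I turn to the calculation.

The neural network potential OrbMol v2 supplied both geometries and energies.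

Numbers mean gas-phase free energy (298 K and 1 atm, Grimme's treatment of low modes), measured from the partners' complex, if nothing else is said.

How high is the step? It shows a barrier of 14.1 kcal/mol. A single starting conformer underlies the barrier.

The blind forecast of 14.0 kcal/mol for the barrier ended up 0.1 kcal/mol too low.

Now I look at the bonds. Charges and Wiberg bond orders were taken from GFN2-xTB.

The saddle point shows a bond order of 0.27 for O8-C1 at the saddle point and a bond order of 0.49 for C1-Br5. By these bond orders the saddle lies earlier than the forecast lean toward the product, though C1-Br5 does stretch before O8 commits. O8-C4 carries a bond order of 1.31 for O8-C4.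

What about the angle at C1? The geometry there has O8-C1-Br5 at 165° in the transition state.

Where has the charge gone? The substrate has given up charge at the transition state, and the fluorobenzyl bromide has taken up charge at the transition state.

Now the lengths, bond by bond. O8-C1 gives me two pictures: O8-C1 measuring 1.44 Å in the path's last minimum, and O8-C1 measuring 2.09 Å at the saddle point.

The forecast of 2.02 Å for O8-C1 lay 0.07 Å too short.

C1-Br5 gives me two pictures as well: C1-Br5 measuring 1.98 Å at the start of the path, and C1-Br5 measuring 2.48 Å in the transition state.

The guess of 2.38 Å for C1-Br5 turned out 0.10 Å too short. The potential mimics ωB97M-V with def2-TZVPD.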